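Bonds to track in `C=C[C:6]#[N+:7][O-:1].COC(=O)[C:3]#[C:2]C(F)(F)F>>C=C[c:6]1[n:7][o:1][c:3](C(=O)OC)[c:2]1C(F)(F)F`: C6-C2, O1-C3, N7-O1, C6-N7 and C2-C3. The step drawn here, read from left to right, is a 1,3-dipolar cycloaddition of a nitrile oxide to an alkyne.

The nitrile oxide is `C=C[C:6]#[N+:7][O-:1]`. Its reacting end is a chain of three atoms: C6, triply bonded to N7, and N7, singly bonded to O1. As drawn, N7 carries a formal plus charge and O1 a formal minus charge, and the molecule as a whole is neutral. O1 is terminal, bonded to N7 alone. C6 bears no hydrogen; its one other substituent is a vinyl group.

The alkyne is `COC(=O)[C:3]#[C:2]C(F)(F)F`. Its triple bond is C2-C3, and both carbons are substituted: C3 bears the methyl ester group, attached through the carbonyl carbon, and C2 bears the trifluoromethyl group. Neither alkyne carbon has a hydrogen. The two ends of the alkyne differ, and the drawing fixes which end meets which end of the nitrile oxide: C6 goes to C2, the carbon with the trifluoromethyl group, and O1 goes to C3, the carbon with the ester group.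

Two bonds form, C6-C2 and O1-C3. No atom is lost: everything in both molecules ends up in the one product, `C=C[c:6]1[n:7][o:1][c:3](C(=O)OC)[c:2]1C(F)(F)F`. What is new in it is a five-membered ring of C6, N7, O1, C3 and C2, closed by those two bonds. C6-N7 and C2-C3, each drawn triple in its reactant, are now bonds of that ring, and the formal charges on N7 and O1 are gone. The vinyl group on C6, the trifluoromethyl group on C2 and the ester group on C3 all stand on ring atoms now.

Electronic energies in the gas phase, barriers from the separated molecules; both levels on geometries from B3LYP-D3(BJ)/def2-SVP. The barrier of this step: 12.5 kcal/mol at B3LYP/def2-SVP; 5.9 kcal/mol at B3LYP-D3(BJ)/def2-SVP; the move, -6.6 kcal/mol. Of its class 111 steps are computed alike: for them that move has a median of -6.8 kcal/mol, and eight of ten lie between -8.5 kcal/mol and -5.2 kcal/mol: this step lies inside that span. The barrier at B3LYP/def2-SVP with the class's median added came within 1.7 kcal/mol of the barrier at B3LYP-D3(BJ)/def2-SVP in eight of ten or more of these steps: allow for as much on a next step of the class. This step's own sum, 5.7 kcal/mol, misses its barrier at B3LYP-D3(BJ)/def2-SVP by 0.2 kcal/mol: within the allowance; without the median added the miss is 6.6 kcal/mol; this step is one of the 111 steps counted.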